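`COC(=O)[C:7](C#N)=[N+:9]=[N-:3].CS[CH:5]=[CH2:8]`

The bonds that have to be made and broken are named by the labels C7, N9, N3, C5 and C8 in the reaction `COC(=O)[C:7](C#N)=[N+:9]=[N-:3].CS[CH:5]=[CH2:8]>>COC(=O)[C@@:7]1(C#N)[N:9]=[N:3][CH2:8][C@H:5]1SC`. The step drawn here, read from left to right, is a 1,3-dipolar cycloaddition of a diazo compound to an alkene.

Two bonds form, C7-C5 and N3-C8, and each joins an atom of one molecule to an atom of the other. No bond is drawn as breaking outright; the drawn changes on the other side are changes of bond order. C7-N9 drops to a single bond, and C5-C8 drops to a single bond. The diazo compound `COC(=O)[C:7](C#N)=[N+:9]=[N-:3]` supplies three of the reacting atoms as a chain of C7, N9 and N3, with N9 in the middle. C7 carries two substituents besides N9, a methyl ester group and a cyano group, and it bears no hydrogen. N9 is drawn with a formal positive charge and the terminal N3 with a formal negative charge, and a double bond joins them. The alkene `CS[CH:5]=[CH2:8]`, methyl vinyl sulfide, supplies the other two reacting atoms. C5 is the substituted carbon: it carries one hydrogen and a methylthio group, whose sulfur is bonded directly to C5. C8 is the unsubstituted methylene end of the double bond. The product `COC(=O)[C@@:7]1(C#N)[N:9]=[N:3][CH2:8][C@H:5]1SC` is a neutral five-membered ring of C7, N9, N3, C8 and C5, with a double bond between N9 and N3. C7 is now a quaternary stereocentre, C5 is a second stereocentre, and C8 is a methylene group between C5 and N3.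

Barriers from the separated molecules, in electronic energy, in the gas phase, on geometries optimised at B3LYP-D3(BJ)/def2-SVP. This step's barrier is 14.0 kcal/mol at B3LYP-D3(BJ)/def2-SVP and 18.0 kcal/mol at B3LYP-D3(BJ)/def2-TZVP: it moves by +4.0 kcal/mol. The class's own record, 633 steps computed alike: a median move of +2.9 kcal/mol, eight of ten from +2.1 kcal/mol to +4.3 kcal/mol: this step lies inside that span. For a next step of this class computed alike: add the class's median to the barrier at B3LYP-D3(BJ)/def2-SVP and allow for 1.4 kcal/mol: so near the sum came to the barrier at B3LYP-D3(BJ)/def2-TZVP in eight of ten or more of these steps. Tried on this step: 16.9 kcal/mol expected, 18.0 kcal/mol found at B3LYP-D3(BJ)/def2-TZVP: off by 1.1 kcal/mol, inside the allowance.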